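`c1ccc(/[CH:7]=[CH:5]/[CH2:9][O:8][C:4]#[N:1])nc1`

The ring of atoms in which the bonds change at the saddle point of this step has six members, N1, C4, O8, C9, C5 and C7, in that order around the ring, in the reaction `c1ccc(/[CH:7]=[CH:5]/[CH2:9][O:8][C:4]#[N:1])nc1>>c1ccc([C@H:7]([N:1]=[C:4]=[O:8])[CH:5]=[CH2:9])nc1`. As drawn, from left to right, this step is a [3,3]-sigmatropic rearrangement of an allylic cyanate or thiocyanate to an isocyanate or isothiocyanate. The reactant is an allylic cyanate. Its open chain starts at a pyridine ring and passes through C7 and C5, which share a double bond, to the methylene carbon C9. C9 carries O8, and O8 carries the cyano group, in which C4 is triple-bonded to N1. N1 and C7 stand at the two ends of this chain of six atoms, and the reactant has no bond between them.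

One bond forms and one breaks. The new bond N1-C7 joins the two ends of the chain, and O8-C9 breaks, which frees the cyanate oxygen from the allyl carbon. The four remaining bonds of the chain change order. C4-O8 rises to a double bond, and C9-C5 rises to a double bond. N1-C4 drops to a double bond, and C5-C7 drops to a single bond. The carbon-carbon double bond therefore moves along the chain by one position, and the cyano group becomes an isocyanate group, now held through nitrogen.

The pyridine ring has six atoms as drawn and keeps all of them. It is joined to the chain through the carbon next to its ring nitrogen, so that this nitrogen stands two bonds away from C7. Among the six atoms of the chain, C7 alone bears a ring. C7 also bears one hydrogen, C5 bears one hydrogen, and C9 bears two hydrogens. N1, C4 and O8 carry nothing outside the chain. In the product, C9 and C5 form a vinyl group on C7. C7 then holds four different groups, namely hydrogen, the pyridine ring, the isocyanate nitrogen N1 and the vinyl carbon C5, and it is drawn as one configuration of a stereocentre.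

Counted from the minimum at the reactant end of the path, the energies are electronic, at B3LYP-D3(BJ)/def2-SVP in the gas phase; how far a bond has come is measured by the share made of its change in Wiberg bond order from end to end of the path. 13.3 kcal/mol up to the saddle point, -26.5 kcal/mol from end to end of the path. The saddle point has N1-C7 at 2.49 Å (bond order 0.16) and O8-C9 at 2.08 Å (bond order 0.31). The 162 steps of its class, computed alike, have a median of 38% for how far the two forming and breaking bonds have come at the saddle point, and eight of ten lie between 34% and 41%; here it is 40% on the mean: this step lies at the upper edge of that span, within a point of its end. Cut in two at their median reaction energy, -29.8 kcal/mol, these steps part so: the more downhill half has its saddle points at a median of 36%, the other half at 40%: in this class the bonds have come less far at the saddle points of the more downhill steps; this step is of the less downhill half. Three classes computed alike, in the order of their median reaction energies, each with that median and with the median of how far the bonds have come at its saddle points: 65 steps of the kind a loss of carbon dioxide from a dioxazolone to an isocyanate (the Lossen type): -46.0 kcal/mol, 45%; this step's own class, 162 steps: -29.8 kcal/mol, 38%; 71 steps of the kind a 1,3-dipolar cycloaddition of nitrous oxide to an alkene: +0.9 kcal/mol, 42%. Eight of ten or more of the steps of this step's class keep within 4 points of its median; allow for as much on a next step of the class; less far the more downhill that next step is. At the more reliable ωB97M-V/def2-TZVP the median reaction energy for the 1,3-dipolar cycloaddition of nitrous oxide to an alkene would be about -5 kcal/mol in place of +0.9 kcal/mol, so over half of the steps counted for it are downhill, not uphill.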